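What do we actually mean by "the barrier" of this reaction, when I keep meeting different numbers for it?

Start with the ring in which the bonds change, as drawn here: `C[N:7]=[N+:5]=[N-:1].CN(C)C(=O)[CH:9]=[CH2:6]>>CN(C)C(=O)[C@@H:9]1[N:7](C)[N:5]=[N:1][CH2:6]1`. Five atoms make it up: N7, N5 and N1 from the azide, then C6 and C9 from the alkene. N7 carries the methyl group, and C9 carries the dimethylamide group. Two bonds form, N7-C9 and N1-C6, and they close the ring. C9-C6 drops to a single bond, and N7-N5 drops to a single bond as well. As drawn, from left to right, this step is a 1,3-dipolar cycloaddition of an azide to an alkene.

Your question now divides into three. How high is the saddle point of this step? From which structure do we count? And how far does the number move when the method of computing the energy or the surroundings change?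

We need a convention before any number. The setting, unless another is named: electronic energy, ωB97M-V/def2-TZVP//B3LYP-D3(BJ)/def2-SVP, the gas phase, with a barrier measured from the separated molecules. For this saddle point the calculation finds a 15.4 kcal/mol barrier at ωB97M-V/def2-TZVP//B3LYP-D3(BJ)/def2-SVP in the gas phase, in electronic energy, above the separated molecules.

The same saddle point has a second starting point, and from it we have a 22.2 kcal/mol barrier at ωB97M-V/def2-TZVP//B3LYP-D3(BJ)/def2-SVP in the gas phase, in electronic energy, above the complex of the two partners.

How far apart do the two zeros lie at the level of the geometry itself? Counted from the complex of the two partners the barrier in electronic energy at B3LYP-D3(BJ)/def2-SVP in the gas phase is 8.8 kcal/mol higher than counted from the separated molecules. One caution: in a basis of this size each partner borrows the other's basis functions once the two are close, which lowers the complex and the transition state by a few kcal/mol against the separated molecules (basis-set superposition).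

Now keep the structures and change the method. Level after level on the same structures (the saddle point and the minima on both sides, from B3LYP-D3(BJ)/def2-SVP), the barrier in electronic energy above the separated molecules in the gas phase reads 9.8 kcal/mol at B3LYP-D3(BJ)/def2-SVP, 13.9 kcal/mol at M06-2X/6-311+G(d,p), 17.2 kcal/mol at M06-2X/def2-TZVP, 9.4 kcal/mol at PBE0-D3(BJ)/def2-SVP and 15.4 kcal/mol at ωB97M-V/def2-TZVP. Each of these can be set against the level that produced the geometry. Going from B3LYP-D3(BJ)/def2-SVP to M06-2X/6-311+G(d,p)//B3LYP-D3(BJ)/def2-SVP, in electronic energy in the gas phase, raises the barrier, counted from the separated molecules, by 4.1 kcal/mol. Likewise, going from B3LYP-D3(BJ)/def2-SVP to M06-2X/def2-TZVP//B3LYP-D3(BJ)/def2-SVP, in electronic energy in the gas phase, raises the barrier, counted from the separated molecules, by 7.4 kcal/mol. Then comes the third comparison: going from B3LYP-D3(BJ)/def2-SVP to PBE0-D3(BJ)/def2-SVP//B3LYP-D3(BJ)/def2-SVP, in electronic energy in the gas phase, moves the barrier, counted from the separated molecules, by 0.4 kcal/mol: the two values count as about the same.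

Last come the surroundings, treated as continuum media. The barrier, counted from the separated molecules, rises by 1.8 kcal/mol on the way from the gas phase into a conductor-like polarizable continuum model of acetonitrile, at B3LYP-D3(BJ)/def2-SVP, in electronic energy. With the second model of that solvent, the barrier, counted from the separated molecules, moves by 0.4 kcal/mol on the way from the gas phase into the SMD (solvation model based on density) continuum model of acetonitrile, at B3LYP-D3(BJ)/def2-SVP, in electronic energy: the two values count as about the same. For the other solvent, the barrier, counted from the separated molecules, moves by 0.2 kcal/mol on the way from the gas phase into the SMD (solvation model based on density) continuum model of toluene, at B3LYP-D3(BJ)/def2-SVP, in electronic energy: the two values count as about the same.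

Where does the step lead, once the ring has closed? The path has a reaction energy of -17.7 kcal/mol at B3LYP-D3(BJ)/def2-SVP in the gas phase, in electronic energy, between the minima at the two ends of the path. It also has a reaction energy of -22.3 kcal/mol at ωB97M-V/def2-TZVP//B3LYP-D3(BJ)/def2-SVP in the gas phase, in electronic energy, between the minima at the two ends of the path.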